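Notes to self on the cycloaddition of `C=C[C:8]#[N+:6][O-:7]` with `CO/[CH:3]=[CH:9]/C=O`, giving `C=C[C:8]1=[N:6][O:7][C@@H:3](OC)[C@@H:9]1C=O`.

Start with what is drawn. In the nitrile oxide, C8 carries a vinyl group and is triply bonded to N6, which bears the formal positive charge; O7 at the end bears the negative one. In the alkene partner, C3 carries the methoxy group and C9 carries the aldehyde group, and the two groups stand trans across the double bond. In the product both carbons are stereocentres in a five-membered ring that holds C8, N6, O7, C3 and C9. The vinyl group, the methoxy group and the aldehyde group all come through unchanged as drawn.

Bond bookkeeping. Two bonds form: C8-C9 is a new bond, and O7-C3 is a new bond. C8-N6 drops to a double bond. C9-C3 drops to a single bond. So the carbon end of the dipole goes to the carbon with the aldehyde group, and the oxygen end goes to the carbon with the methoxy group. At the transition state the reacting atoms form a ring of five atoms, and the aldehyde's carbonyl group is s-trans to the reacting C9-C3 double bond.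

Questions to carry along the path. How high is the barrier? Where on the path does the transition state lie? Where do C8-C9 and O7-C3 each stand at the points I look at? Does the path have one stage or an intermediate?

Conventions, said once: the level is B3LYP-D3(BJ)/def2-SVP in the gas phase and the energies are given in electronic energy, unless something else is named; a barrier is counted from the complex of the two partners. Also, charges are IAO charges and bond orders are Wiberg bond orders in the IAO basis.

Now walk from the reactant end. The thing to look at near the start of the stretch is the pair of gaps that have to close, carbon to carbon and oxygen to carbon, and what the energy is there. The calculation finds that at 4% of the stretch of the path in which the bonds change the electronic energy at B3LYP-D3(BJ)/def2-SVP in the gas phase is 9.5 kcal/mol above the complex of the two partners, with C8-C9 at 2.52 Å (bond order 0.06), O7-C3 at 2.53 Å (0.07).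

Next, where is the top? According to the computed path, the transition state lies at 32% of the stretch of the path in which the bonds change. On the same question, judged by how far the bond changes have come, the transition state is early.

How high is that top? The path's own level gives a barrier in electronic energy above the complex of the two partners at B3LYP-D3(BJ)/def2-SVP in the gas phase that comes to 15.4 kcal/mol. A single-point energy on the same geometry gives a barrier in electronic energy above the complex of the two partners at ωB97M-V/def2-TZVP//B3LYP-D3(BJ)/def2-SVP in the gas phase that comes to 17.5 kcal/mol.

Beyond the top, look again at the same two contacts and at the energy. In the calculation, at 51% of the stretch of the path in which the bonds change the electronic energy at B3LYP-D3(BJ)/def2-SVP in the gas phase is 10.7 kcal/mol above the complex of the two partners, with C8-C9 at 1.94 Å (bond order 0.58), O7-C3 at 2.13 Å (0.38).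

Each new bond also has its own marker on the path. For the carbon-carbon bond, C8-C9 reaches half of its change at 44% of the stretch of the path in which the bonds change. For the oxygen-carbon bond, O7-C3 reaches half of its change at 59% of that stretch.

That leaves the question of an intermediate, and the computed profile settles it: the path runs in one stage.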